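The reactant `FC(F)(F)O/[CH:3]=[CH:1]/[CH:6]=[CH:5]/CCC[CH:2]=[CH2:4]` carries a trifluoromethoxy group on C3, at one end of the conjugated chain C3, C1, C6, C5. C5 bears a tether of three methylene groups that ends at C2, and C2 is double bonded to the terminal methylene carbon C4. The step as drawn is `FC(F)(F)O/[CH:3]=[CH:1]/[CH:6]=[CH:5]/CCC[CH:2]=[CH2:4]>>FC(F)(F)O[C@H:3]1[CH2:4][C@@H:2]2CCC[C@H:5]2[CH:6]=[CH:1]1`. The step drawn here, read from left to right, is an intramolecular Diels-Alder reaction. C5-C2 forms and C3-C4 forms. C1-C3 drops to a single bond, C5-C6 drops to a single bond, C2-C4 drops to a single bond, and C6-C1 rises to a double bond. The product has a six-membered ring of C3, C4, C2, C5, C6 and C1, fused to a five-membered ring that the tether closes, and the trifluoromethoxy group stays on C3.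

From these structures the forecaster reasoned that the three fluorines would damp the donation of the oxygen. It expected only a weak electronic bias from the trifluoromethoxy group on the diene. The forecaster judged the terminal vinyl group to be an unactivated dienophile. The forecaster expected a small electronic push to keep the barrier up, and it reasoned that the intramolecular nature of the event would moderate that barrier. The forecaster argued that trading two pi bonds for two sigma bonds would be strongly exothermic. The forecaster expected the new five-membered ring to take back part of that release, and it thought the eclipsing in the tether would do the same.

The first question is how high the saddle point lies, and that needs a convention: unless something else is named, barriers are counted from the reactant at its lowest located minimum and given in electronic energy, in the gas phase, at ωB97M-V/def2-TZVP//B3LYP-D3(BJ)/def2-SVP. The calculation places the saddle point at a 27.5 kcal/mol barrier above the reactant at its lowest located minimum, in electronic energy at ωB97M-V/def2-TZVP//B3LYP-D3(BJ)/def2-SVP in the gas phase. The blind forecast of 26.0 kcal/mol for the barrier in electronic energy above the reactant at its lowest located minimum at ωB97M-V/def2-TZVP//B3LYP-D3(BJ)/def2-SVP in the gas phase proved 1.5 kcal/mol too low, which counts as a hit.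

The same saddle point can be quoted in other kinds of energy. Zero-point energy comes in first, with a 28.5 kcal/mol barrier above the reactant at its lowest located minimum, in electronic energy with zero-point energy at ωB97M-V/def2-TZVP//B3LYP-D3(BJ)/def2-SVP in the gas phase. The barrier, counted from the reactant at its lowest located minimum, moves by 1.0 kcal/mol when electronic energy with zero-point energy takes the place of electronic energy at B3LYP-D3(BJ)/def2-SVP in the gas phase: the two values count as about the same. The enthalpy of activation is the difference in enthalpy between the saddle point and the reactant, which puts the thermal energy of each on top of its electronic and zero-point energy. The next entry is a 27.0 kcal/mol barrier above the reactant at its lowest located minimum, in enthalpy at ωB97M-V/def2-TZVP//B3LYP-D3(BJ)/def2-SVP in the gas phase. Free energy brings a 32.0 kcal/mol barrier above the reactant at its lowest located minimum, in free energy (harmonic, 1 atm) at ωB97M-V/def2-TZVP//B3LYP-D3(BJ)/def2-SVP in the gas phase. The barrier, counted from the reactant at its lowest located minimum, rises by 4.5 kcal/mol when free energy (harmonic, 1 atm) takes the place of electronic energy at B3LYP-D3(BJ)/def2-SVP in the gas phase. The treatment of the low modes comes next, with a 30.7 kcal/mol barrier above the reactant at its lowest located minimum, in free energy (low modes after Grimme, 1 atm) at ωB97M-V/def2-TZVP//B3LYP-D3(BJ)/def2-SVP in the gas phase. The standard state is the last choice here. The harmonic treatment carries a 32.0 kcal/mol barrier above the reactant at its lowest located minimum, in free energy (harmonic, 1 M) at ωB97M-V/def2-TZVP//B3LYP-D3(BJ)/def2-SVP in the gas phase. The treatment of the low modes carries a 30.7 kcal/mol barrier above the reactant at its lowest located minimum, in free energy (low modes after Grimme, 1 M) at ωB97M-V/def2-TZVP//B3LYP-D3(BJ)/def2-SVP in the gas phase.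

The step leads on to the product. The path closes with a reaction energy that comes to -36.2 kcal/mol between the minima at the two ends of the path, in electronic energy at B3LYP-D3(BJ)/def2-SVP in the gas phase. The same two ends also carry a reaction energy that comes to -39.4 kcal/mol between the minima at the two ends of the path, in electronic energy at ωB97M-V/def2-TZVP//B3LYP-D3(BJ)/def2-SVP in the gas phase. The full step comes with a reaction energy that comes to -38.7 kcal/mol between the reactant and the product, each at its lowest located minimum, in electronic energy at ωB97M-V/def2-TZVP//B3LYP-D3(BJ)/def2-SVP in the gas phase. The blind forecast of -31.0 kcal/mol for the reaction energy in electronic energy between the reactant and the product, each at its lowest located minimum at ωB97M-V/def2-TZVP//B3LYP-D3(BJ)/def2-SVP in the gas phase proved 7.7 kcal/mol too high.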